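Frontier orbitals are where this walk through the step starts: `[CH:6]#[N+:9][NH-:5].Fc1c(F)c(F)c(C[C:7]#[CH:3])c(F)c1F>>Fc1c(F)c(F)c(C[c:7]2[cH:6][n:9][nH:5][cH:3]2)c(F)c1F`. As drawn, from left to right, this step is a 1,3-dipolar cycloaddition of a nitrile imine to an alkyne. Partner A is `[CH:6]#[N+:9][NH-:5]`, which bears N5, C6 and N9, and partner B is `[CH:3]#[C:7]Cc1c(F)c(F)c(F)c(F)c1F`, which bears C3 and C7. One convention comes in here: unless the sentence names something else, read every energy as free energy (harmonic, 1 atm) at B3LYP-D3(BJ)/def2-SVP in the gas phase and every barrier as measured from the separated molecules.

Which filled orbital and which empty orbital lie closest across the two partners? The calculation places the HOMO of partner A at -6.5 eV and the LUMO of partner A at -0.7 eV. Partner B has the HOMO of partner B at -7.3 eV and the LUMO of partner B at -1.1 eV. The gap from the HOMO of partner A to the LUMO of partner B, 5.4 eV, is smaller than the gap from the HOMO of partner B to the LUMO of partner A, 6.6 eV.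

Which bonds have to form, and what sits on the reacting atoms? In partner A, N9 stands between C6 and N5, and both of those end atoms carry a hydrogen. In partner B, C3 carries a hydrogen, while C7 carries a methylene group that leads to the pentafluorophenyl ring. Two bonds form, C6-C7 and N5-C3. The drawn product has a new ring of five atoms, with the methylene group on C7.

How long are the two new contacts at the saddle point? The optimised structure has C6-C7 at 2.33 Å and N5-C3 at 2.39 Å at the transition state.

How far has each bond come there? The bond orders are of Wiberg's kind, in the IAO basis and the charges are IAO charges. C6-C7 has covered 17% of the way to its product bond order at the transition state, and N5-C3 has covered 16% of the way to its product bond order. At the transition state, C6-C7 and N5-C3 are about equally far along.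

Where between the two ends of the path does this structure lie? This is an early transition state, and the path has a single stage.

Which partner gives electrons by that point? Partner A has given up 0.05 e of charge at the transition state, and partner B has taken up 0.05 e of charge at the transition state.

How high is the barrier? The computed climb comes to a barrier of 18.5 kcal/mol at B3LYP-D3(BJ)/def2-SVP in the gas phase, in free energy (harmonic, 1 atm), above the separated molecules.

What does it cost, in electronic energy, to bend each partner into shape, and what does their contact return? The 10.4 kcal/mol of electronic energy to distort partner A, the 6.0 kcal/mol of electronic energy to distort partner B and the electronic interaction energy of -10.1 kcal/mol between them add up to the barrier of 6.3 kcal/mol in electronic energy above the separated molecules at B3LYP-D3(BJ)/def2-SVP in the gas phase.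

Where does the step end? The calculation arrives at a reaction energy of -91.8 kcal/mol at B3LYP-D3(BJ)/def2-SVP in the gas phase, in free energy (harmonic, 1 atm), between the separate, relaxed molecules of the two sides.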